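`C[SiH:3](C)[C@H:1]1[CH:9]=[CH:4][CH:5]=[C:2]1c1ccccc1F`

What changes in this molecule when its silyl group shifts, and what barrier should I allow for?

Look at the groups on the two reacting carbons in the drawing, where a dimethylsilyl group sits on C1 and a fluorophenyl group sits on its ring neighbour C2: `C[SiH:3](C)[C@H:1]1[CH:9]=[CH:4][CH:5]=[C:2]1c1ccccc1F>>C[SiH:3](C)[C@@:2]1(c2ccccc2F)[CH:1]=[CH:9][CH:4]=[CH:5]1`. As drawn, from left to right, this step is a [1,5]-sigmatropic shift of a silyl group around a cyclopentadiene ring.

Take the reactant, `C[SiH:3](C)[C@H:1]1[CH:9]=[CH:4][CH:5]=[C:2]1c1ccccc1F`, atom by atom. Its five-membered carbon ring runs C1, C9, C4, C5, C2 and back to C1, with C4-C9 and C2-C5 drawn as double bonds. C1 is the one saturated ring carbon. It bears a hydrogen and the silyl group, whose silicon, Si3, carries two methyl groups and one hydrogen. C2 bears the aryl group, a phenyl ring with fluorine on the carbon next to its point of attachment. C9, C4 and C5 each carry one hydrogen.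

Now the bonds. Si3-C1 breaks and Si3-C2 forms in the same step. Inside the ring, C2-C5 drops to a single bond and C1-C9 rises to a double bond. C4-C9 also drops to a single bond, and C5-C4 rises to a double bond. The hydrogen on C1 stays there, and the methyl groups, the hydrogen on silicon and the aryl group all stay on their atoms.

In the product, `C[SiH:3](C)[C:2]1(c2ccccc2F)[CH:1]=[CH:9][CH:4]=[CH:5]1`, C2 is the saturated ring carbon, with Si3 and the aryl group on the same atom, and C1 is a doubly bonded ring carbon that bears its hydrogen.

Barriers from the reactant at its lowest located minimum, in electronic energy, in the gas phase, on geometries optimised at B3LYP-D3(BJ)/def2-SVP. 14.6 kcal/mol at M06-2X/def2-TZVP, 15.4 kcal/mol at ωB97M-V/def2-TZVP: this step's barrier moves by +0.8 kcal/mol between the two. The class's own record, 212 steps computed alike: a median move of +1.0 kcal/mol, eight of ten from +0.7 kcal/mol to +1.1 kcal/mol: this step lies inside that span. In eight of ten or more of these steps the class's median, added to the barrier at M06-2X/def2-TZVP, gave the barrier at ωB97M-V/def2-TZVP to within 0.3 kcal/mol: on a next step of the class computed alike allow for that much. Held against this step: the sum, 15.6 kcal/mol, lies 0.2 kcal/mol from the barrier at ωB97M-V/def2-TZVP, 15.4 kcal/mol: inside the allowance.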